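The forecaster's first thought on seeing the two structures was that this step should be costly. The reaction as drawn is `C=C[C:3](=[CH2:5])[NH2:2].C[NH:9][CH:7]=O>>[H]/[N:2]=[C:3](/C=C)[CH2:5][NH:9]C.O=[CH2:7]`. Partner A is `C=C[C:3](=[CH2:5])[NH2:2]`, which bears H2, N2, C3 and C5, and partner B is `C[NH:9][CH:7]=O`, which bears C7 and N9.

Read it atom by atom. On partner A, N2 carries H2 and sits on C3, and C3 carries a vinyl group and a double bond to the methylene end C5. On partner B, N9 carries a methyl group and is joined to the formyl carbon C7. H2 moves from N2 over to C7, and N9 moves from C7 over to C5. Two bonds form, C7-H2 and N9-C5, and two break, N2-H2 and N9-C7. In the same step C3-N2 rises to a double bond and C3-C5 drops to a single bond. One product is an imine with N9 now on C5, and the other is formaldehyde. At the transition state H2, N2, C3, C5, N9 and C7 make up a ring of six atoms.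

The forecaster reasoned that the amide link between N9 and C7 would be hard to give up. It reasoned that a protic hydrogen on nitrogen would be a poor match for a carbonyl carbon. The forecaster expected an uphill trade of an amide and a conjugated enamine for a simple imine and free formaldehyde. The forecaster inferred a figure for the barrier from these three costs. The forecaster argued that the transition state should be late because the strong amide bond would have to go largely before the weaker new bonds paid back. It expected N2-H2 to be considerably stretched by that point and N9-C5 to be fairly advanced.

Now to the price of the step. The level is B3LYP-D3(BJ)/def2-SVP in the gas phase and the energies are given in electronic energy, unless something else is named; a barrier is counted from the complex of the two partners. The climb comes out as a barrier of 77.7 kcal/mol in electronic energy above the complex of the two partners at B3LYP-D3(BJ)/def2-SVP in the gas phase. The blind forecast of 50.0 kcal/mol for the barrier in electronic energy above the complex of the two partners at B3LYP-D3(BJ)/def2-SVP in the gas phase came out 27.7 kcal/mol too low. For the step as a whole, the calculation has a 31.7 kcal/mol reaction energy in electronic energy between the minima at the two ends of the path at B3LYP-D3(BJ)/def2-SVP in the gas phase. Part of the price lies in reshaping the two molecules: the electronic distortion energy of partner A at B3LYP-D3(BJ)/def2-SVP in the gas phase, 49.7 kcal/mol, is larger than that of partner B, 41.3 kcal/mol. Set against that stands an electronic interaction energy of -22.3 kcal/mol between the two distorted partners at the transition state at B3LYP-D3(BJ)/def2-SVP in the gas phase.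

Next, the structure at the top of the climb, the one a chemist wants to picture. It has a single imaginary frequency of 1025i cm-1. Of the stretching of the four forming and breaking bonds in the imaginary mode, C7-H2 makes up 58%. For the bond that H2 leaves, of the stretching of the four forming and breaking bonds in the imaginary mode, N2-H2 makes up 40%.

Take that departing hydrogen. The bond to N2 begins with an N2-H2 distance of 1.01 Å at the reactant end of the path and reaches an N2-H2 distance of 1.22 Å at the transition state. The forecast of 1.45 Å for N2-H2 came out 0.23 Å too long. On the receiving side the optimised structure has a C7-H2 distance of 1.48 Å, and the finished bond comes with a C7-H2 distance of 1.11 Å at the product end of the path.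

Then the heavy atoms. The new link to the methylene end stands at an N9-C5 distance of 1.61 Å at the transition state, beside an N9-C5 distance of 1.46 Å at the product end of the path. The blind forecast of 1.75 Å for N9-C5 at the transition state came out 0.14 Å too long, which counts as a hit. The link that N9 gives up begins with an N9-C7 distance of 1.35 Å at the reactant end of the path and reaches an N9-C7 distance of 1.59 Å at the transition state.

Lengths tell one part of the story, and bond orders tell another. The charges are IAO charges and the bond orders are of Wiberg's kind, in the IAO basis. On that measure, the bond order of N9-C5 at the transition state, 0.80, is larger than that of C7-H2, 0.35, and the bond order of N2-H2 at the transition state, 0.55, is smaller than that of N9-C7, 0.77. Around C3 the structure has a C3-N2 bond order of 1.32 at the transition state and a C3-C5 bond order of 1.11. N9, the atom that changes carbons, carries a charge of -0.30 e on N9 at the reactant end of the path and then a charge of -0.14 e on N9 at the transition state.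

Each bond can also be read as a share of its whole change. N9-C5 has made 79% of its change in bond order. N9-C7 has made 43% of its change in bond order. N2-H2 has made 40% of its change in bond order, and C7-H2 has made 39% of its change in bond order. The four forming and breaking bonds have made 50% of their change in bond order on average. The blind forecast that the transition state would be late does not hold: this is a central transition state. On the same geometries the more reliable ωB97M-V/def2-TZVP puts this step's barrier about 11 kcal/mol higher than B3LYP-D3(BJ)/def2-SVP does, which would make it about 89 kcal/mol.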